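`[CH:7]#[N+:1][S-:9].C[C:8]#[C:5]C>>C[c:8]1[cH:7][n:1][s:9][c:5]1C`

`c1ccc([C:7]#[N+:1][S-:9])cc1.C[C:8]#[C:5]C>>C[c:8]1[c:7](-c2ccccc2)[n:1][s:9][c:5]1C`

Read from left to right, both reactions drawn here are of one class: each is a 1,3-dipolar cycloaddition of a nitrile sulfide to an alkyne.

One change between the two drawings: the group on C7 is a hydrogen atom in the hydrogen member and a phenyl ring in the phenyl member. Everything else is drawn the same. C7 is itself a reacting atom, one that takes on a new bond, so the changed group sits directly on a reacting atom and not next to one.

The molecule that varies is a nitrile sulfide, the chain C7, N1, S9, with a triple bond C7-N1, a formal plus charge on N1 and a formal minus charge on S9. Its partner is the same in both members: a four-carbon alkyne with a triple bond C8-C5 and one methyl group on each of those two carbons.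

Two new bonds form in each member: C7-C8 and S9-C5, joining the two ends of the chain to the two alkyne carbons. Nothing breaks as drawn; the triple bonds C7-N1 and C8-C5 stay on as ring bonds of the product.

Each product is an isothiazole, a five-membered ring of three carbons, one nitrogen and one sulfur, with methyl groups on two neighbouring ring carbons. The hydrogen member's ring has a free ring position where the phenyl member's ring carries its phenyl substituent.

The level B3LYP-D3(BJ)/def2-SVP and the gas phase apply to every barrier here; gaps of 1.0 kcal/mol or less are left uncalled; both members' barriers are counted from the separated molecules; no structure is optimised anew for the other kind of energy: geometries and harmonic frequencies are those of B3LYP-D3(BJ)/def2-SVP; 298.15 K and 1 atm, ideal gas, are the conditions of the free energies; at the saddle point the two molecules move as one: of two molecules' translation and rotation only one molecule's is left, and the free energy counts that loss where the electronic energy does not.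

For the hydrogen member the barrier in electronic energy is 9.5 kcal/mol, for the phenyl member it is 11.5 kcal/mol; the gap is 2.0 kcal/mol, and the lower barrier is the hydrogen member's.

In free energy the barrier is 21.0 kcal/mol for the hydrogen member and 24.2 kcal/mol for the phenyl member; between the two lies a gap of 3.2 kcal/mol, the hydrogen member being the lower.

With the change of the kind of energy the hydrogen member's barrier moves by +11.5 kcal/mol and the phenyl member's by +12.7 kcal/mol; the gap between the two, counted as the phenyl member's barrier less the hydrogen member's, changes from +2.0 kcal/mol to +3.2 kcal/mol, by 1.2 kcal/mol.

With 343 pairs of 273 reactions of this class counted, 11.8 kcal/mol is the median size of a barrier's move and 0.4 kcal/mol that of a gap's; eight of ten gaps move by 1.0 kcal/mol or less; the order that is called in electronic energy, in 116 pairs, stands in free energy in 84, is turned round in none and is too close to call in 32; the count takes in this pair too.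

As for a further pair of this class, the gap in electronic energy stands for the gap in free energy, give or take 1.0 kcal/mol in eight cases of ten; the barriers themselves move at least twice as far: 11.8 kcal/mol in the median against 0.4 kcal/mol; these numbers leave aside how near the harmonic treatment comes to the truth.

With 1.2 kcal/mol, the move of this pair's gap lies beyond the allowance of 1.0 kcal/mol; and the order stands: the lower barrier is the hydrogen member's in electronic energy and in free energy.

How often such an estimate holds was counted on some computed cases of the class; for further cases it may hold less often.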